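Which bonds form and which break in this step? `[Pd:6]([Br:1])([C@@H:5](C(OC)=O)[CH2:3]c1ccc2c(c1)S(=O)(=O)N=C(N[C@H](C)CC)N2)<-[P:4](C(C)(C)C)(C(C)(C)C)C(C)(C)C>>[PdH:6]<-1(<-[P:4](C(C)(C)C)(C(C)(C)C)C(C)(C)C)([Br:1])<-[CH:3](=[CH:5]1C(OC)=O)c1cc2c(cc1)NC(=NS2(=O)=O)N[C@@H](CC)C` In the drawing Pd6-H3 forms while C3-H3 breaks; C3 joins Pd6 as part of the bound alkene. What name does that go by? What happens here is the loss of a beta hydrogen from a palladium alkyl to the metal. What sits on the metal? In the starting complex Pd6 bears tri-tert-butylphosphine and bromide. The third group on Pd6 is the organic one, and you reach it through C5, the only carbon held to the metal in the starting drawing. OrbMol v2 (a neural network potential) yielded the energies and coordinates. Now walk along the chain: C5 carries a methyl ester, and its neighbour C3 carries H3 and a fused ring system. That system is a benzene ring joined to a six-membered ring, which holds a sulfonyl group and two nitrogens, with an amino group bearing a secondary butyl chain on the carbon between them. The ester and the ring system ride along untouched, and the stereocentre in the butyl chain stays as drawn, while C5 loses its stereocentre in the step.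

Now for what the drawing leaves open. Where is H3 before it moves? At the start H3 and C3 are held by Pd6 in an agostic contact that is not drawn. How do the groups stand around the metal? At the start C5 stands across Pd6 from P4, at the end the former H3 from Br1; forms with the ligands rearranged were not computed. Which way does the alkene come out? The bound alkene ends with its two groups on opposite sides of the double bond.

Take the shape next, starting with the hydrogen in flight. C3-H3 moves from 1.22 Å before the step to 1.64 Å at the transition state, while Pd6-H3 is 1.54 Å at the saddle and 1.51 Å after the step. What do the carbons do? Pd6-C3 runs from 2.28 Å before the step to 2.25 Å in the transition structure. Pd6-C5 passes from 2.05 Å through 2.15 Å at the saddle to 2.30 Å. C5-C3 is 1.48 Å before the step, 1.41 Å at the saddle and 1.36 Å after the step. And the two ligands on the metal? Pd6-P4 passes from 2.39 Å before the step to 2.34 Å in the transition structure and to 2.29 Å after the step. Pd6-Br1 reads 2.50 Å at the transition state, against 2.45 Å before the step and 2.54 Å after the step.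

What does the step cost? OrbMol v2 approximates ωB97M-V/def2-TZVPD, and a small network trained at this level on similar steps corrected its electronic energies. Read every figure that follows on that footing. The measure is gas-phase electronic energy, from the first minimum, if nothing else is said. The step crosses a saddle point 2.2 kcal/mol above the start in electronic energy and carries a barrier of 1.2 kcal/mol in free energy (298 K, one atmosphere, Grimme's treatment of low modes). The path started from one starting conformer. Where does it finish? The end minus the start comes to 0.0 kcal/mol in electronic energy, and the two count as level. In free energy at 298 K the end lies at -0.5 kcal/mol against the start. Thermal terms stem from the uncorrected potential. How far can you lean on these figures? In one direction, forward or back, the barrier is near the error of the method. Zero-point energy is not part of the electronic energies, and a hydrogen moves in this step. Keep one last frame in mind as you leave this drawing. This is a single step of the cycle, from a complex treated as formed.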